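In the step drawn here, which bonds change between which atoms, and what barrier does the calculation give for it? The drawing, `[CH3:3][OH:5].C/[N:1]=[CH:2]/c1cccc(C#N)c1>>[CH2:3]=[O:5].C[NH:1][CH2:2]c1cccc(C#N)c1`, has a hydroxyl group on C3 of methanol; the imine has a methyl group on N1 and, on C2, one hydrogen and a benzene ring with a cyano group meta to C2. As drawn, from left to right, this step is an uncatalysed transfer of two hydrogens from an alcohol to an imine. The two hydrogens are H3 on C3 and H5 on O5. H3-C3 breaks and H3-C2 forms: H3 passes from the carbon of methanol to the imine carbon. O5-H5 breaks and H5-N1 forms: H5 passes from the oxygen to the imine nitrogen. C3-O5 rises to a double bond, and methanol ends as formaldehyde. C2-N1 drops to a single bond, and the imine ends as an amine. In that amine, N1 carries the methyl group, the former H5 and C2, while C2 carries two hydrogens, the former H3 among them, and the ring. Barriers are heights above the separated molecules; a solvent model enters by single points alone, on the geometries optimised in the gas phase; every barrier here is an electronic energy at B3LYP-D3(BJ)/def2-SVP. For this step a barrier of 21.5 kcal/mol in the gas phase stands beside one of 22.2 kcal/mol in a conductor-like polarizable continuum model of acetonitrile; the shift with the change of medium is +0.7 kcal/mol. Across the 167 steps counted in this class, the median of the shifts is +1.3 kcal/mol, and +0.6 kcal/mol to +1.9 kcal/mol is the span of eight in ten; this step belongs to those counted and lies within that span. When a further step of the class is taken up, the barrier in the conductor-like model of acetonitrile is estimated as the one in the gas phase plus 1.3 kcal/mol, plus or minus 0.7 kcal/mol (so far does the span reach from its median); such a margin leaves the continuum model's own error aside; the margin of this class is larger than half of its median shift (0.7 kcal/mol against 1.3 kcal/mol): in eight of ten counted steps the barrier shifts the same way, by +0.6 kcal/mol at one end and +1.9 kcal/mol at the other. This step's barrier by the rule is 21.5 kcal/mol plus 1.3 kcal/mol, which is 22.8 kcal/mol; in the conductor-like model of acetonitrile the calculation finds 22.2 kcal/mol, a distance of 0.6 kcal/mol, inside the margin; without the 1.3 kcal/mol of the rule the gap is 0.7 kcal/mol. With the geometries unchanged, a better level, ωB97M-V/def2-TZVP, gives this step a gas-phase barrier of 31.8 kcal/mol.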